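The question asks how high the barrier of the step `C[C@@H:4]1[CH:6]=[C:9](CC#N)[CH2:8][C:3]1=[O:1]>>C/[CH:4]=[CH:6]/[C:9](CC#N)=[CH2:8].[C-:3]#[O+:1]` is, and what that number depends on: the kind of energy, the level and the medium.

The reactant is a five-membered cyclic ketone. The carbonyl carbon C3 carries O1 and is joined to C4 and C8. C4 bears a methyl group, C8 is a methylene, and C6 and C9 hold the ring double bond, with a cyanomethyl arm on C9. C4-C3 and C8-C3 break, C4-C6 and C9-C8 rise to double bonds, and C6-C9 drops to a single bond, while C3 leaves with O1 as carbon monoxide. The step drawn here, read from left to right, is a cheletropic loss of carbon monoxide from a cyclic ketone to a diene.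

The forecaster reasoned that two carbon-carbon single bonds would have to be largely broken before the new pi system and the triple bond pay back. It expected the substituents to bring the barrier down from that of the unsubstituted case. The forecaster reasoned that losing two sigma bonds against gaining one pi bond and one extra bond in carbon monoxide would leave the step uphill in electronic energy, with conjugation and substitution holding that cost down.

For the numbers, the level is ωB97M-V/def2-TZVP//B3LYP-D3(BJ)/def2-SVP in the gas phase and the energies are given in electronic energy, unless something else is named; a barrier is counted from the reactant at its lowest located minimum. The calculation gives a 54.9 kcal/mol barrier in electronic energy above the reactant at its lowest located minimum at ωB97M-V/def2-TZVP//B3LYP-D3(BJ)/def2-SVP in the gas phase. The blind forecast of 47.0 kcal/mol for the barrier in electronic energy above the reactant at its lowest located minimum at ωB97M-V/def2-TZVP//B3LYP-D3(BJ)/def2-SVP in the gas phase came out 7.9 kcal/mol too low. For the overall step, the computed result is a reaction energy in electronic energy between the separate, relaxed molecules of the two sides at ωB97M-V/def2-TZVP//B3LYP-D3(BJ)/def2-SVP in the gas phase that comes to 23.1 kcal/mol. The blind forecast of 12.0 kcal/mol for the reaction energy in electronic energy between the separate, relaxed molecules of the two sides at ωB97M-V/def2-TZVP//B3LYP-D3(BJ)/def2-SVP in the gas phase came out 11.1 kcal/mol too low.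

The same saddle point can be quoted in other kinds of energy. Next comes a 52.3 kcal/mol barrier in electronic energy with zero-point energy above the reactant at its lowest located minimum at ωB97M-V/def2-TZVP//B3LYP-D3(BJ)/def2-SVP in the gas phase. Going from electronic energy to electronic energy with zero-point energy at B3LYP-D3(BJ)/def2-SVP in the gas phase lowers the barrier, counted from the reactant at its lowest located minimum, by 2.6 kcal/mol.

The enthalpy of activation is the heat content of the saddle point minus that of the reactant, with zero-point and thermal energy included. This step has a 52.8 kcal/mol barrier in enthalpy above the reactant at its lowest located minimum at ωB97M-V/def2-TZVP//B3LYP-D3(BJ)/def2-SVP in the gas phase. Going from electronic energy to enthalpy at B3LYP-D3(BJ)/def2-SVP in the gas phase lowers the barrier, counted from the reactant at its lowest located minimum, by 2.1 kcal/mol.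

The free energy follows, and with harmonic modes the calculation arrives at a 51.5 kcal/mol barrier in free energy (harmonic, 1 atm) above the reactant at its lowest located minimum at ωB97M-V/def2-TZVP//B3LYP-D3(BJ)/def2-SVP in the gas phase. Going from electronic energy to free energy (harmonic, 1 atm) at B3LYP-D3(BJ)/def2-SVP in the gas phase lowers the barrier, counted from the reactant at its lowest located minimum, by 3.4 kcal/mol. Treating the low modes differently yields a 51.7 kcal/mol barrier in free energy (low modes after Grimme, 1 atm) above the reactant at its lowest located minimum at ωB97M-V/def2-TZVP//B3LYP-D3(BJ)/def2-SVP in the gas phase. Going from electronic energy to free energy (low modes after Grimme, 1 atm) at B3LYP-D3(BJ)/def2-SVP in the gas phase lowers the barrier, counted from the reactant at its lowest located minimum, by 3.2 kcal/mol. Changing the standard state gives a 51.5 kcal/mol barrier in free energy (harmonic, 1 M) above the reactant at its lowest located minimum at ωB97M-V/def2-TZVP//B3LYP-D3(BJ)/def2-SVP in the gas phase, and with the low modes treated as before, the answer is a 51.7 kcal/mol barrier in free energy (low modes after Grimme, 1 M) above the reactant at its lowest located minimum at ωB97M-V/def2-TZVP//B3LYP-D3(BJ)/def2-SVP in the gas phase.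

The remaining question is the level of theory, on unchanged geometries. Keeping the structures of the saddle point and of the minima on both sides as B3LYP-D3(BJ)/def2-SVP gave them, the barrier in electronic energy above the reactant at its lowest located minimum in the gas phase is 52.1 kcal/mol at B3LYP-D3(BJ)/def2-SVP, 54.1 kcal/mol at M06-2X/6-31G(d), 52.5 kcal/mol at M06-2X/def2-TZVP and 54.9 kcal/mol at ωB97M-V/def2-TZVP. In electronic energy in the gas phase, the change from B3LYP-D3(BJ)/def2-SVP to M06-2X/6-31G(d)//B3LYP-D3(BJ)/def2-SVP raises the barrier, counted from the reactant at its lowest located minimum, by 1.9 kcal/mol. In electronic energy in the gas phase, the change from B3LYP-D3(BJ)/def2-SVP to M06-2X/def2-TZVP//B3LYP-D3(BJ)/def2-SVP moves the barrier, counted from the reactant at its lowest located minimum, by 0.4 kcal/mol, which counts as about the same.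

The continuum media come last. Going from the gas phase to a conductor-like polarizable continuum model of toluene at B3LYP-D3(BJ)/def2-SVP, in electronic energy, raises the barrier, counted from the reactant at its lowest located minimum, by 1.3 kcal/mol, and going from the gas phase to the SMD (solvation model based on density) continuum model of toluene at B3LYP-D3(BJ)/def2-SVP, in electronic energy, raises the barrier, counted from the reactant at its lowest located minimum, by 2.8 kcal/mol. Going from the gas phase to a conductor-like polarizable continuum model of acetonitrile at B3LYP-D3(BJ)/def2-SVP, in electronic energy, raises the barrier, counted from the reactant at its lowest located minimum, by 2.4 kcal/mol, and going from the gas phase to the SMD (solvation model based on density) continuum model of acetonitrile at B3LYP-D3(BJ)/def2-SVP, in electronic energy, raises the barrier, counted from the reactant at its lowest located minimum, by 3.9 kcal/mol.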